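`Br[C:2]([CH:3]=[CH2:4])=[CH2:8].FC(F)(F)[CH:9]=[O:6]>>FC(F)(F)[C@@H:9]1[CH2:4][CH:3]=[C:2](Br)[CH2:8][O:6]1`

`Br[C:2]([CH:3]=[CH2:4])=[CH2:8].C[CH:9]=[O:6]>>C[C@H:9]1[CH2:4][CH:3]=[C:2](Br)[CH2:8][O:6]1`

One class holds both reactions shown: taken from left to right as drawn, either one is a hetero-Diels-Alder reaction of a diene with a heterodienophile.

The single change between the two reactions is the group on C9: the trifluoromethyl member carries a trifluoromethyl group there, the methyl member a methyl group. On the left-hand side of each reaction stand two separate molecules, a bromine-bearing diene and an aldehyde. Both members share the diene, which has bromine on C2 and the methylene carbons C4 and C8 at its two ends. In the aldehyde, C9 is doubly bonded to the oxygen O6 and also holds one hydrogen and the varied group. On the right-hand side of each reaction stands one molecule, a six-membered ring of O6, C8, C2, C3, C4 and C9. Two bonds form: C4-C9 and C8-O6 are new on the right-hand side. C9-O6, C2-C8 and C4-C3 each drop to a single bond, and C3-C2 rises to a double bond. On each side the varied group is bonded directly to C9, an atom whose bonds change: on the left-hand side C9 is the aldehyde carbon, on the right-hand side the ring carbon between O6 and C4.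

The same structures, those optimised at B3LYP-D3(BJ)/def2-SVP, are used at both levels; neither the kind of energy nor the medium changes: each number is an electronic reaction energy in the gas phase; both reaction energies are defined alike: the difference between the separate, relaxed molecules of the two sides, with the left-hand side subtracted; lower means more negative or less positive, and a lower member is named only where the two differ by more than 1.0 kcal/mol.

At B3LYP-D3(BJ)/def2-SVP the reaction energy of the trifluoromethyl member is -36.5 kcal/mol and that of the methyl member -27.8 kcal/mol: a difference of 8.7 kcal/mol, and the trifluoromethyl member lies lower.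

At B3LYP-D3(BJ)/def2-TZVP, -29.0 kcal/mol is computed as the reaction energy of the trifluoromethyl member, -21.2 kcal/mol as that of the methyl member: the trifluoromethyl member is lower in reaction energy by 7.8 kcal/mol.

The difference, the methyl member's reaction energy less the trifluoromethyl member's, is itself a reaction energy: that of a formal exchange, the methyl member's reaction run forwards and the trifluoromethyl member's run backwards.

The shifts from B3LYP-D3(BJ)/def2-SVP to B3LYP-D3(BJ)/def2-TZVP are +7.5 kcal/mol (the trifluoromethyl member) and +6.6 kcal/mol (the methyl member); the difference reads +8.7 kcal/mol at B3LYP-D3(BJ)/def2-SVP and +7.8 kcal/mol at B3LYP-D3(BJ)/def2-TZVP and so changes by 0.9 kcal/mol.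

Within the class (527 counted pairs from 530 reactions), by size, reaction energies shift by 6.7 kcal/mol in the median and differences change by 0.4 kcal/mol; eight in ten differences change by no more than 1.0 kcal/mol; of 381 pairs with a lower member at B3LYP-D3(BJ)/def2-SVP, that member is still the lower at B3LYP-D3(BJ)/def2-TZVP in 360, the other one in 2, and the call is too close in 19; that count includes this pair.

On a further pair from this class, no correction is applied: the difference at B3LYP-D3(BJ)/def2-SVP is taken over at B3LYP-D3(BJ)/def2-TZVP, and eight times out of ten that misses by 1.0 kcal/mol or less; the lower member stays the lower in 360 of 381 pairs that can be ranked; one reaction energy alone shifts by 6.7 kcal/mol in the median, at least double the 0.4 kcal/mol of a difference; what is measured is the change of level, not the error of either level.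

This pair's own difference changes by 0.9 kcal/mol between the two settings, within the rule's 1.0 kcal/mol; at B3LYP-D3(BJ)/def2-SVP as at B3LYP-D3(BJ)/def2-TZVP, the lower reaction energy belongs to the trifluoromethyl member.

How often such an estimate holds was counted on some computed cases of the class; for further cases it may hold less often.

With the geometries unchanged, a better level, ωB97M-V/def2-TZVP, gives reaction energies of -36.5 kcal/mol for the trifluoromethyl member and -28.2 kcal/mol for the methyl member.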